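Let us begin with the groups on the atoms that react, and you can read them all off the reaction as drawn: `C[C@:8]12[CH:4]=[CH:5][C@H:10]([C:3](=O)[O:6]1)[CH:2]=[C:11]2CO>>C[c:8]1[cH:4][cH:5][cH:10][cH:2][c:11]1CO.O=[C:3]=[O:6]`. What sits on C8? A methyl group, the oxygen O6 and the two ring carbons C4 and C11. What sits on C10? One hydrogen, the carbonyl carbon C3 and the two ring carbons C5 and C2. And next to these two centres? C11 stands beside C8 and carries a hydroxymethyl group. C2, its partner in the double bond C2-C11, carries one hydrogen. C4 and C5 each carry one hydrogen as well. C3 carries its carbonyl oxygen and is joined to O6.

The step drawn here, read from left to right, is a retro-Diels-Alder loss of carbon dioxide from the bicyclic adduct of a 2-pyrone and an alkyne.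

How is the reactant `C[C@@:8]12[CH:4]=[CH:5][C@@H:10]([CH:2]=[C:11]1CO)[C:3](=O)[O:6]2` built? You can trace three bridges of two atoms each between C8 and C10: C4 and C5, C11 and C2, O6 and C3. The ring of C8, C4, C5, C10, C2 and C11 has six atoms. The bridge of O6 and C3 is a lactone, closing a second path between the same two carbons.

Which bonds have to break? Two of them: C10-C3 and C8-O6, one at each end of the lactone bridge. Does any bond form between atoms that were apart? None does. With both of those bonds broken, C3 and O6 leave with the carbonyl oxygen as carbon dioxide, `O=[C:3]=[O:6]`, and O6-C3 rises to a double bond.

What stays behind? The six-membered ring stays whole and ends as the benzene ring of `C[c:8]1[cH:4][cH:5][cH:10][cH:2][c:11]1CO`. There C8 keeps its methyl group, C11 keeps its hydroxymethyl group, and the two stand on neighbouring ring atoms. C10 keeps its hydrogen. In that ring C10-C5, C10-C2, C4-C8 and C8-C11 gain double-bond character, and C5-C4 and C2-C11, drawn double in the reactant, become bonds of the benzene ring. C8 and C10 are drawn as stereocentres in the reactant, and in the product neither is one.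

So where on the path does the saddle point of this step lie, and where does that place the step among its like?

At B3LYP-D3(BJ)/def2-SVP in the gas phase: electronic energies, counted from the minimum at the reactant end of the path; a bond's progress is the share made of its change in Wiberg bond order between the path's two ends. This step's barrier is 11.9 kcal/mol and its reaction energy -51.9 kcal/mol. The saddle point in numbers: C10-C3 1.72 Å (bond order 0.68) and C8-O6 1.95 Å (bond order 0.43). There the two breaking bonds have come 38% of their way on the mean; in its class, 372 steps computed alike, the median is 39% and eight of ten lie between 36% and 41%: this step lies inside that span. Cut in two at their median reaction energy, -53.4 kcal/mol, these steps stand so: the more downhill half has its saddle points at a median of 39%, the other half at 39%: within a point of each other: in this class the two halves do not part; this step is of the less downhill half. Three classes, computed alike and ordered by their median reaction energies, each with that median and, behind it, the median of how far the bonds have come at its saddle points: this step's own class, 372 steps: -53.4 kcal/mol, 39%; 82 steps of the kind a transfer of two hydrogens from an amine borane to an imine: -20.6 kcal/mol, 38%; 237 steps of the kind a loss of carbon dioxide from a 1,3,4-oxathiazol-2-one to a nitrile sulfide: +8.3 kcal/mol, 62%. In 0 of every 100 steps of this step's class the bond that stands in C10-C3's place is further along at the saddle point than the one in C8-O6's, in 83 the other way round; in 17 the two are level or no call can be made; in this step C8-O6 is the further along. Eight of ten or more of the steps of this step's class keep within 3 points of its median; allow for as much on a next step of the class. With the geometries unchanged, a better level, ωB97M-V/def2-TZVP, gives this step a barrier of 16.9 kcal/mol and a reaction energy of -44.8 kcal/mol. At ωB97M-V/def2-TZVP the median reaction energy for this step's class would be about -48 kcal/mol in place of -53.4 kcal/mol. At ωB97M-V/def2-TZVP the median reaction energy for the loss of carbon dioxide from a 1,3,4-oxathiazol-2-one to a nitrile sulfide would be about +17 kcal/mol in place of +8.3 kcal/mol.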